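How high is the barrier of the step `CC(=O)OC[C@:1]12[CH:11]=[CH:7][C@H:6]([CH2:2][CH2:3]1)[C:10](C#N)=[C:9]2C#N>>CC(=O)OC[c:1]1[cH:11][cH:7][cH:6][c:10](C#N)[c:9]1C#N.[CH2:2]=[CH2:3]`, how far are its two breaking bonds stretched at the transition state, and what does that transition state look like?

The forecaster could see the structures, the bonds that change, the level, the medium and the question; it could see no number of the calculation. The step drawn here, read from left to right, is a retro-Diels-Alder loss of an alkene from a bicyclooctadiene to an arene.

The drawing shows this much. C1 and C6 are the bridgeheads, and C2 and C3 form the two-carbon bridge between them. C1 carries the acetoxymethyl group and C6 carries a hydrogen, while C9 and C10 each bear a cyano group. C1-C3 and C6-C2 break and ethylene leaves. The ring of C1, C11, C7, C6, C10 and C9 ends as the benzene ring of the product.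

The forecaster reasoned that the gain of the benzene ring would make the step strongly exothermic. It concluded that the transition state should therefore be early. The forecaster argued that the cost would lie in stretching two carbon-carbon bonds before the new ring would pay anything back. It expected the two cyano groups and the quaternary carbon to trim that cost somewhat. The forecaster judged the bond at the quaternary carbon C1 to be the weaker one. It expected C1-C3 to stretch further than C6-C2 at the transition state.

Now the geometry. The starting structure has C1-C3 measuring 1.58 Å at the reactant end of the path and C6-C2 measuring 1.57 Å. The saddle point of this step has a single imaginary frequency of 524i cm-1. Its optimised structure has C1-C3 measuring 2.14 Å at the transition state. The forecast of 2.25 Å for C1-C3 is 0.11 Å longer than the calculated value and counts as a hit. The partner bond appears in the same structure as C6-C2 measuring 2.09 Å. The forecast of 2.10 Å for C6-C2 is 0.01 Å longer than the calculated value and counts as a hit. C6-C2 at the transition state, 2.09 Å, is shorter than C1-C3, 2.14 Å.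

How far have these bonds come? Bond orders are Wiberg bond orders in the IAO basis and charges are IAO charges, at B3LYP-D3(BJ)/def2-SVP. The bond order of C1-C3 at the transition state, 0.44, and that of C6-C2, 0.47, are about the same. C1-C3 has made 53% of its change in bond order at the transition state, and C6-C2 has made 51% of its change in bond order. The two breaking bonds have made 52% of their change in bond order on average. The blind forecast that the transition state would be early does not hold: the transition state is central.

The rest of the picture belongs to the same structure. C1-C3 and C6-C2 are about equally far along at the transition state, with a synchronicity of 0.98 at the transition state. C1-C3 makes up 45% of the stretching of the two breaking bonds in the imaginary mode, and C6-C2 makes up 55% of the stretching of the two breaking bonds in the imaginary mode. Along the path the bonds change in one stage.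

The ring and the bridge come next. Around C1 the ring has a bond order of 1.19 for C1-C11 at the transition state and a bond order of 1.16 for C1-C9. Around C6 it has a bond order of 1.20 for C7-C6 and a bond order of 1.17 for C6-C10. The two ring bonds drawn double in the reactant stand at a bond order of 1.68 for C11-C7 and a bond order of 1.46 for C10-C9. The departing bridge has a bond order of 1.43 for C2-C3.

What remains is the height of the climb. For the energies, the level is ωB97M-V/def2-TZVP//B3LYP-D3(BJ)/def2-SVP in the gas phase and the energies are given in electronic energy with zero-point energy, unless something else is named; a barrier is counted from the reactant at its lowest located minimum. For the medium, going from the gas phase to the SMD (solvation model based on density) continuum model of acetonitrile at B3LYP-D3(BJ)/def2-SVP, in electronic energy, moves the barrier, counted from the reactant at its lowest located minimum, by 0.1 kcal/mol, which counts as about the same. In the second solvent, going from the gas phase to the SMD (solvation model based on density) continuum model of toluene at B3LYP-D3(BJ)/def2-SVP, in electronic energy, moves the barrier, counted from the reactant at its lowest located minimum, by 0.7 kcal/mol, which counts as about the same. Across the functionals, with the saddle point and the minima on both sides kept as optimised at B3LYP-D3(BJ)/def2-SVP, the barrier in electronic energy with zero-point energy above the reactant at its lowest located minimum in the gas phase comes to 27.7 kcal/mol at B3LYP-D3(BJ)/def2-SVP, 24.9 kcal/mol at B3LYP-D3(BJ)/def2-TZVP, 31.9 kcal/mol at M06-2X/6-311+G(d,p), 34.8 kcal/mol at ωB97X-D/6-311+G(d,p) and 34.3 kcal/mol at ωB97M-V/def2-TZVP. The blind forecast of 37.0 kcal/mol for the barrier in electronic energy with zero-point energy above the reactant at its lowest located minimum at ωB97M-V/def2-TZVP//B3LYP-D3(BJ)/def2-SVP in the gas phase lies 2.7 kcal/mol over the calculated value.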